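Look first at what is drawn. The propanoyl member is `CCC(=O)c1cccc[c:8]1[O:9]/[C:6](C)=[N:4]/C` and the fluoro member is `C/[N:4]=[C:6](\C)[O:9][c:8]1ccccc1F`. In both, a benzene ring is bound through its carbon C8 to O9, O9 is bound to C6, and C6 carries a methyl group and a double bond to N4, which bears a methyl group of its own. What happens in the step? The ring moves from O9 to N4: C8-N4 forms and C8-O9 breaks, while O9-C6 rises to a double bond and C6-N4 drops to a single bond.

So what differs between the two? You have one group to look at, on the ring carbon next to C8. The propanoyl member has a propanoyl group there, and the fluoro member has a fluorine atom. That group sits beside a reacting atom and makes or breaks no bond itself.

What would you expect from the structures alone? The forecaster pictured added negative charge arriving on C8 during the migration. It reasoned that any group able to hold that charge on the ring would lower the barrier. The fluorine should help mainly by inductive pull, but its lone pairs should give part of that help back. The propanoyl carbonyl should pass the charge straight on to its oxygen, and its inductive pull should add to this. The forecaster concluded that the propanoyl member would have the lower barrier by a clear margin.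

Unless something else is named, an energy here is an electronic energy at ωB97M-V/def2-TZVP on geometries from B3LYP-D3(BJ)/def2-SVP in the gas phase, and a barrier is counted from the reactant at its lowest located minimum. The blind forecast that the propanoyl member would have the lower barrier holds: the barrier in electronic energy above the reactant at its lowest located minimum at ωB97M-V/def2-TZVP//B3LYP-D3(BJ)/def2-SVP in the gas phase for the propanoyl member, 34.4 kcal/mol, is lower than that for the fluoro member, 41.2 kcal/mol. As for the size of the gap, the blind forecast of 4.0 kcal/mol for the gap by which the propanoyl member would lie below the other, both barriers taken in electronic energy above the reactant at its lowest located minimum at ωB97M-V/def2-TZVP//B3LYP-D3(BJ)/def2-SVP in the gas phase, came out 2.8 kcal/mol too small. In the calculation, the barrier in electronic energy above the reactant at its lowest located minimum at ωB97M-V/def2-TZVP//B3LYP-D3(BJ)/def2-SVP in the gas phase of the fluoro member lies 6.8 kcal/mol above that of the propanoyl member. Set beside this, the barrier in electronic energy above the reactant at its lowest located minimum at B3LYP-D3(BJ)/def2-SVP in the gas phase for the fluoro member, 40.7 kcal/mol, is higher than that for the propanoyl member, 33.7 kcal/mol.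

Now what do the two transition states look like? Bond orders are Wiberg bond orders in the IAO basis, at B3LYP-D3(BJ)/def2-SVP. Take the bond arriving at the ring carbon: the share of its change in bond order that C8-N4 has made at the transition state of the propanoyl member, 56%, is larger than that at the transition state of the fluoro member, 50%. And the bond leaving that carbon? Here the share of its change in bond order that C8-O9 has made at the transition state of the fluoro member, 41%, is larger than that at the transition state of the propanoyl member, 29%. Within the propanoyl member, at the transition state of the propanoyl member, C8-O9 is less advanced than C8-N4. Over both bonds, the mean share of their change in bond order that the two forming and breaking bonds have made at the transition state of the propanoyl member, 43%, and that at the transition state of the fluoro member, 46%, are about the same. How evenly do they change? The synchronicity at the transition state of the fluoro member, 0.90, is larger than that at the transition state of the propanoyl member, 0.68. And where on the path do you find these structures? The transition state is central in both members. Where does the step end? In the calculation, the reaction energy in electronic energy between the separate, relaxed molecules of the two sides at ωB97M-V/def2-TZVP//B3LYP-D3(BJ)/def2-SVP in the gas phase for the fluoro member, -20.1 kcal/mol, is lower than that for the propanoyl member, -18.9 kcal/mol.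

Does the progress of the breaking bond go along with the barrier here?

In this pair the lower barrier in electronic energy above the reactant at its lowest located minimum at ωB97M-V/def2-TZVP//B3LYP-D3(BJ)/def2-SVP in the gas phase goes with the smaller share of its change in bond order that C8-O9 has made at the transition state.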